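A phenyl ring on oxygen, a nitrophenyl ring on nitrogen and one hydrogen on the carbon between the two: these are the groups at the reacting atoms of `O=[N+]([O-])c1cccc(/[N:8]=[CH:9]/[O:6][c:1]2ccccc2)c1>>O=[N+]([O-])c1cccc([N:8]([CH:9]=[O:6])[c:1]2ccccc2)c1`. As drawn, from left to right, this step is a Chapman rearrangement.

What is the reactant? In `O=[N+]([O-])c1cccc(/[N:8]=[CH:9]/[O:6][c:1]2ccccc2)c1` a chain of three atoms, N8, C9 and O6, links two rings. N8 is doubly bonded to C9 and singly bonded to a ring carbon of the nitrophenyl group, whose nitro group stands meta to that carbon. C9 bears one hydrogen and is singly bonded to O6. O6 is bonded to C1, a ring carbon of the phenyl group.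

Where do the charges stand? The formal charges of both structures lie on the nitro group, at its nitrogen and at one of its oxygens. None stands on C1, O6, C9 or N8.

Which bonds change? C1-N8 forms and C1-O6 breaks. O6-C9 rises to a double bond, and C9-N8 drops to a single bond. The phenyl ring thus has O6 as its partner on the left of the arrow and N8 on the right. The nitrophenyl ring stays on N8, and the hydrogen stays on C9.

What is new in the product? In `[O:6]=[CH:9][N:8]([c:1]1ccccc1)c1cccc([N+](=O)[O-])c1` the nitrogen bears both rings and a formyl group. The carbon of that formyl group is C9, and O6 is now its carbonyl oxygen, with no ring on it.

B3LYP-D3(BJ)/def2-SVP, gas phase, for energies, geometries and harmonic frequencies alike; in this class one molecule passes through the saddle point, and both barriers count from the reactant at its lowest located minimum. Vibrations keep half a quantum each even at absolute zero: the zero-point energy; its change on the way to the saddle point goes into the barrier. A correction of -1.7 kcal/mol leads from 45.1 kcal/mol in electronic energy to 43.4 kcal/mol with zero-point energy. Over 127 counted reactions of the class: a median of -1.7 kcal/mol, -1.9 kcal/mol to -1.4 kcal/mol for four in five. What to try on a further reaction of the class: take off 1.7 kcal/mol, allow a margin of 0.3 kcal/mol; at least four cases in five stayed inside that. Here: 43.4 kcal/mol with the median correction, 43.4 kcal/mol by the calculation: 0.0 kcal/mol apart, inside the margin.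

How often such an estimate holds was counted on some computed cases of the class; for further cases it may hold less often.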